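How far does the barrier of this step, `C/N=[C:3](/C)[C:2](=[C:1](C)C)[NH2:5]>>C/N=[C:3](/C)[C:1](C)(C)[C-:2]=[NH2+:5]`, depend on the calculation behind it, and what should I allow for on a next step of its class?

Let us begin with the bonds that have to be made and broken: C3-C1 forms and C2-C3 breaks. The steps of its class are taken from two public data sets and computed anew: those in which the same pattern of bonds between the same elements forms, breaks and changes in order.

Now look at what carries those bonds. The reactant is one neutral, open-chain molecule with no ring in it. C1 and C2 are joined by a double bond. C1 carries two methyl groups. C2 carries the amino group, whose nitrogen is N5 with its two hydrogens, and it also carries C3. C3 is the carbon of an imine: it bears one methyl group and a double bond to a nitrogen, and that nitrogen bears another methyl group.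

The imine unit passes from C2 to C1 with its own bonds intact, so C3 keeps its methyl group and its double bond to nitrogen. In the same step, C2-C1 drops to a single bond and C2-N5 rises to a double bond. No hydrogen changes its place, and both sides of the arrow hold the same atoms. At the saddle point, three of the labelled atoms, C1, C2 and C3, form a ring, and C2-N5 lies outside it.

The product is neutral overall but carries two formal charges. C1 now bears C3 beside its two methyl groups and C2. C2 is left with two neighbours, C1 and N5, and a formal negative charge, while N5 bears a formal positive charge.

Geometries from B3LYP-D3(BJ)/def2-SVP; on them electronic energies in the gas phase, barriers from the minimum at the reactant end of the path. At M06-2X/def2-TZVP this step's barrier is 63.9 kcal/mol, at ωB97M-V/def2-TZVP 64.2 kcal/mol: a move by +0.3 kcal/mol. Its class, 116 steps computed alike, has a median of -0.3 kcal/mol for that change, with eight of ten from -1.1 kcal/mol to +0.6 kcal/mol: this step lies inside that span. Between M06-2X/def2-TZVP and ωB97M-V/def2-TZVP the class's median move is small, -0.3 kcal/mol: on a next step of this class computed alike it is the allowance that counts: 0.9 kcal/mol around the barrier at M06-2X/def2-TZVP with the median added, as in eight of ten or more of these steps. For this step too the sum came within the allowance: 63.6 kcal/mol, 0.6 kcal/mol from its barrier at ωB97M-V/def2-TZVP; with nothing added the two barriers lie 0.3 kcal/mol apart; this step is itself among the 116 steps counted.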